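Student: How high does the barrier come out, and what does the transition state look like, when methyl vinyl ether is set into the bond between the alkynyl carbon and the carboxyl carbon of propiolic acid?

Tutor: Let us begin with a forecaster who saw only the structures. On seeing them, the forecaster thought of four atoms forced into a tight ring. The forecaster reasoned that a strong bond between two carbons would have to be given up there while a sigma bond and a pi bond change places. It reasoned that such an arrangement should have no favourable orbital match, so a very high barrier was expected. The forecaster argued that the methoxy group would make the methylene end of the alkene the nucleophilic one. It reasoned that this end would prefer the carboxyl carbon as its partner, so polar help should stay limited. Some polar assistance was expected to take a little off the barrier all the same. The forecaster pictured the carboxyl group moving as an acyl-like fragment from the alkynyl carbon to the carbon that bears the oxygen. The breaking bond should then be considerably stretched at the saddle point, and the forming bond to the carboxyl carbon should still be long there. The forecaster concluded that a heavily stretched breaking bond beside two partly made bonds would mean a central transition state.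

Now the structures themselves. The reactants are `C#[C:3][C:5](=O)O` and `CO[CH:4]=[CH2:9]`, and the product is `C#[C:3][CH2:9][CH:4](OC)[C:5](=O)O`. In the acid, C3 is the alkynyl carbon and C5 the carboxyl carbon. In the ether, C4 carries the methoxy group and C9 is the methylene end. Between reactants and product, C4-C5 forms, C9-C3 forms and C5-C3 breaks. The bond C4-C9 drops to a single bond. The reacting atoms form a ring of four atoms at the transition state.

Bond orders (Wiberg, IAO basis) and IAO charges are ours, at B3LYP-D3(BJ)/def2-SVP on the geometries of the RGD1 data set. The saddle point and the energies are that set's own: electronic energies at B3LYP-D3/TZVP in the gas phase, each side as the set optimised it, each molecule on its own. The set assigned the saddle point to this reaction with a trained classifier, and it reports no path followed from it at a DFT level.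

We take the geometry of that ring one bond after the other. For the bond to the carboxyl carbon, the optimised saddle point has a C4-C5 distance of 1.69 Å at the transition state. On that length, the forecast of 2.20 Å for C4-C5 came out 0.51 Å too long. Its bond order tells how much of a bond this is: the analysis finds C4-C5 with a bond order of 0.68.

Next comes the bond that breaks. Here the structure shows a C5-C3 distance of 1.61 Å, and C5-C3 with a bond order of 0.77. The forecast of 2.00 Å for C5-C3 came out 0.39 Å too long.

The third side of the ring joins the methylene end to the alkynyl carbon, with a C9-C3 distance of 2.00 Å. Set beside the other new bond, the bond order of C4-C5 at the transition state, 0.68, is larger than that of C9-C3, 0.37. The former double bond of the ether appears as C4-C9 with a bond order of 1.14 at the transition state.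

How far has each bond come, as a share of its whole change? In these terms, C4-C5 has made 75% of its change in bond order, and C9-C3 has made 34% of its change in bond order. For the breaking bond, C5-C3 has made 24% of its change in bond order. Over the set, on average the three forming and breaking bonds stand at 44% of their change in bond order. Where the saddle point stands between the two sides is then said plainly: the blind forecast that the transition state would be central holds: the saddle point is central.

Only now the energies. Between the two sides the calculation gives a reaction energy of -20.8 kcal/mol. For the way back, it has a 98.7 kcal/mol reverse barrier above the product. In the forward direction, which is what you asked about, the climb comes out as a 77.9 kcal/mol barrier above the separate reactants. As to that height, the blind forecast of 85.0 kcal/mol for the barrier came out 7.1 kcal/mol too high.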